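`CC[C:7]1=[C:6](c2ccccc2)[O:8][C:1](=[O:5])[C:10]1=[O:9]`

I start with the drawing and name what sits where. The ring has five atoms. C1 carries the carbonyl oxygen O5, and its two ring neighbours are O8 and C10. C10 carries the carbonyl oxygen O9. C6 bears a phenyl group and is bonded to O8. C7 bears an ethyl group and shares the ring double bond with C6.

Now I write out the step: `CC[C:7]1=[C:6](c2ccccc2)[O:8][C:1](=[O:5])[C:10]1=[O:9]>>CC[C:7]([C:6](c1ccccc1)=[O:8])=[C:10]=[O:9].[C-:1]#[O+:5]`.

The step drawn here, read from left to right, is a loss of carbon monoxide from a furan-2,3-dione to an alpha-oxoketene.

I read the bonds off the two sides. O8-C1 breaks. C1-C10 breaks. C1 leaves with O5 as carbon monoxide. O8-C6 rises to a double bond. C7-C6 drops to a single bond. C10-C7 rises to a double bond.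

How hard should this be? The forecaster pictured one concerted motion that breaks both ring bonds. The forecaster judged the barrier from this concerted cleavage of two bonds. The forecaster expected the fragmentation to be uphill in electronic energy. It reasoned that two ring bonds would be lost, and that only one new pi system and the triple bond of carbon monoxide would be gained.

Now I need numbers, and I fix the convention. Barriers are counted from the reactant at its lowest located minimum; unless something else is named they are given in electronic energy, in the gas phase, at ωB97M-V/def2-TZVP//B3LYP-D3(BJ)/def2-SVP.

The climb to the saddle point comes out as a 33.6 kcal/mol barrier in electronic energy above the reactant at its lowest located minimum at ωB97M-V/def2-TZVP//B3LYP-D3(BJ)/def2-SVP in the gas phase. On the height of this climb, the blind forecast of 32.0 kcal/mol for the barrier in electronic energy above the reactant at its lowest located minimum at ωB97M-V/def2-TZVP//B3LYP-D3(BJ)/def2-SVP in the gas phase was 1.6 kcal/mol too low, which counts as a hit.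

Next I change the kind of energy, one move at a time. I add zero-point energy and reach a 30.5 kcal/mol barrier in electronic energy with zero-point energy above the reactant at its lowest located minimum at ωB97M-V/def2-TZVP//B3LYP-D3(BJ)/def2-SVP in the gas phase. I go on to enthalpy and write down a 31.3 kcal/mol barrier in enthalpy above the reactant at its lowest located minimum at ωB97M-V/def2-TZVP//B3LYP-D3(BJ)/def2-SVP in the gas phase. Free energy brings a 29.2 kcal/mol barrier in free energy (harmonic, 1 atm) above the reactant at its lowest located minimum at ωB97M-V/def2-TZVP//B3LYP-D3(BJ)/def2-SVP in the gas phase.

The low modes need a word. The treatment after Grimme places each vibration's entropy between that of a harmonic oscillator and that of a free rotor, closer to the rotor the softer the vibration, and it leaves zero-point energy and enthalpy harmonic. With it I get a 29.7 kcal/mol barrier in free energy (low modes after Grimme, 1 atm) above the reactant at its lowest located minimum at ωB97M-V/def2-TZVP//B3LYP-D3(BJ)/def2-SVP in the gas phase.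

The standard state is my next move. The harmonic treatment now gives a 29.2 kcal/mol barrier in free energy (harmonic, 1 M) above the reactant at its lowest located minimum at ωB97M-V/def2-TZVP//B3LYP-D3(BJ)/def2-SVP in the gas phase. The Grimme treatment gives a 29.7 kcal/mol barrier in free energy (low modes after Grimme, 1 M) above the reactant at its lowest located minimum at ωB97M-V/def2-TZVP//B3LYP-D3(BJ)/def2-SVP in the gas phase.

I turn to the method and leave the structures alone. Keeping the structures of the saddle point and of the minima on both sides as B3LYP-D3(BJ)/def2-SVP gave them, the barrier in electronic energy above the reactant at its lowest located minimum in the gas phase is 35.6 kcal/mol at B3LYP-D3(BJ)/def2-SVP, 31.5 kcal/mol at B3LYP-D3(BJ)/def2-TZVP, 42.3 kcal/mol at PBE0-D3(BJ)/def2-SVP and 33.6 kcal/mol at ωB97M-V/def2-TZVP. I compare each with the level of the geometry. In electronic energy in the gas phase, the change from B3LYP-D3(BJ)/def2-SVP to B3LYP-D3(BJ)/def2-TZVP//B3LYP-D3(BJ)/def2-SVP lowers the barrier, counted from the reactant at its lowest located minimum, by 4.1 kcal/mol. In electronic energy in the gas phase, the change from B3LYP-D3(BJ)/def2-SVP to PBE0-D3(BJ)/def2-SVP//B3LYP-D3(BJ)/def2-SVP raises the barrier, counted from the reactant at its lowest located minimum, by 6.7 kcal/mol.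

I add solvent now, one continuum at a time. Going from the gas phase to a conductor-like polarizable continuum model of toluene at B3LYP-D3(BJ)/def2-SVP, in electronic energy, raises the barrier, counted from the reactant at its lowest located minimum, by 1.6 kcal/mol. Going from the gas phase to the SMD (solvation model based on density) continuum model of toluene at B3LYP-D3(BJ)/def2-SVP, in electronic energy, raises the barrier, counted from the reactant at its lowest located minimum, by 2.8 kcal/mol. I move to the other solvent. Going from the gas phase to a conductor-like polarizable continuum model of acetonitrile at B3LYP-D3(BJ)/def2-SVP, in electronic energy, raises the barrier, counted from the reactant at its lowest located minimum, by 2.9 kcal/mol. Going from the gas phase to the SMD (solvation model based on density) continuum model of acetonitrile at B3LYP-D3(BJ)/def2-SVP, in electronic energy, raises the barrier, counted from the reactant at its lowest located minimum, by 4.3 kcal/mol.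

Where does the step lead? The path ends with a 17.2 kcal/mol reaction energy in electronic energy between the minima at the two ends of the path at ωB97M-V/def2-TZVP//B3LYP-D3(BJ)/def2-SVP in the gas phase. I also note a 25.2 kcal/mol reaction energy in electronic energy between the minima at the two ends of the path at B3LYP-D3(BJ)/def2-SVP in the gas phase. The calculation adds a 16.0 kcal/mol reaction energy in electronic energy between the separate, relaxed molecules of the two sides at ωB97M-V/def2-TZVP//B3LYP-D3(BJ)/def2-SVP in the gas phase. The blind forecast of 7.0 kcal/mol for the reaction energy in electronic energy between the separate, relaxed molecules of the two sides at ωB97M-V/def2-TZVP//B3LYP-D3(BJ)/def2-SVP in the gas phase was 9.0 kcal/mol too low.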